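What bonds change in this step, and where does the shift of its computed barrier stand in its class? As drawn in `CC/[C:7](=[CH:8]/[N-:1][N+:5]#[C:6]C)[CH3:9]>>CC[C:7](/[CH:8]=[N:1]\[N:5]=[CH:6]\C)=[CH2:9]`, the nitrile carbon C6 carries a methyl group, and the vinyl carbon C7 carries an ethyl group and the methyl carbon C9. The step drawn here, read from left to right, is a [1,6] shift of hydrogen from a methyl group, cis to the dipole on the far carbon of the vinyl group, to the nitrile carbon of an N-vinyl nitrile imine, giving an azine. This shift is one of two rival steps of this nitrile imine, and this calculation does not show it to beat the other, ring closure to a 4H-pyrazole. In the reactant, N1 bears the formal negative charge and N5 the formal positive charge. H9-C9 breaks and H9-C6 forms. C9-C7 rises to a double bond, with C9 now a methylene carbon. C7-C8 drops to a single bond and C8-N1 rises to a double bond. N5-C6 is drawn triple in the reactant and double in the product, where C6 bears the former H9 and its methyl group. The product carries no formal charge, and N1 and N5 each stand in one carbon-nitrogen double bond. The zero of every barrier is the reactant at its lowest located minimum; every barrier here is an electronic energy at B3LYP-D3(BJ)/def2-SVP; a solvent model enters by single points alone, on the geometries optimised in the gas phase. For this step a barrier of 25.1 kcal/mol in the gas phase stands beside one of 24.7 kcal/mol in a conductor-like polarizable continuum model of toluene: a change of -0.4 kcal/mol. With 99 steps of this class counted, a median shift of -0.3 kcal/mol is found, and a span of -0.5 kcal/mol to -0.1 kcal/mol for eight of ten; this step belongs to those counted and lies within that span. Should a further step of the class come up, the estimate of the barrier in the conductor-like model of toluene is the value in the gas phase less 0.3 kcal/mol, plus or minus 0.2 kcal/mol, the span's greatest distance from the median; the margin takes up the spread of the shift: how near a continuum model comes to a real solvent is another matter; the margin of this class is larger than half of its median shift (0.2 kcal/mol against 0.3 kcal/mol): in eight of ten counted steps the barrier shifts the same way, by -0.5 kcal/mol at one end and -0.1 kcal/mol at the other, so the class gives the direction and not the size. With this step's own numbers the rule reads 25.1 kcal/mol less 0.3 kcal/mol, or 24.8 kcal/mol; in the conductor-like model of toluene the calculation finds 24.7 kcal/mol, and that leaves 0.1 kcal/mol, inside the margin; had nothing been taken off, 0.4 kcal/mol would lie between the two.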